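`O=C1CC[N+:3](=[CH2:8])[N-:4]1.CO/[CH:5]=[CH:1]/C`

You have two bonds to make here, C8-C1 and N4-C5. This is the step that has to make them: `O=C1CC[N+:3](=[CH2:8])[N-:4]1.CO/[CH:5]=[CH:1]/C>>CO[C@H:5]1[N:4]2C(=O)CC[N:3]2[CH2:8][C@@H:1]1C`. The drawing shows no bond that breaks altogether. C8-N3 drops to a single bond. C1-C5 drops to a single bond as well.

Take the partners one at a time. One partner is `[CH2:8]=[N+:3]1CCC(=O)[N-:4]1`, a five-membered ring that holds two neighbouring nitrogens and a carbonyl group. In it, N3 carries the positive charge and is joined by a double bond to the methylene carbon C8, while N4 carries the negative charge and is bonded to the carbonyl carbon. The other partner is `C/[CH:1]=[CH:5]/OC`, with a double bond between C1, which bears the methyl group, and C5, which bears the methoxy group. So C8 is the carbon that meets C1, and N4 is the nitrogen that meets C5. The product, `CO[C@@H:5]1[C@@H:1](C)[CH2:8][N:3]2CCC(=O)[N:4]12`, is two five-membered rings that share the nitrogen-nitrogen bond. In it, C1 keeps the methyl group and C5 keeps the methoxy group.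

The step drawn here, read from left to right, is a 1,3-dipolar cycloaddition of an azomethine imine to an alkene.

The path you will walk runs through the endo transition state, with the methyl group as the reference group. Two conventions come with the walk. What follows is electronic energy at B3LYP-D3(BJ)/def2-SVP in the gas phase, with each barrier counted from the complex of the two partners, wherever nothing else is named. By bond order is meant the Wiberg bond order in the IAO basis.

Where does the transition state lie? The transition state lies at 33% of the stretch of the path in which the bonds change. Now look at C8-C1 and N4-C5 in that structure: the point at 33% of the stretch of the path in which the bonds change has an electronic energy at B3LYP-D3(BJ)/def2-SVP in the gas phase of 9.5 kcal/mol above the complex of the two partners, with 2.11 Å for C8-C1 (bond order 0.42), 2.42 Å for N4-C5 (0.20).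

How high is the climb to that structure? The calculation gives a barrier of 9.5 kcal/mol above the complex of the two partners, in electronic energy at B3LYP-D3(BJ)/def2-SVP in the gas phase. Right beside it stands a barrier of 13.5 kcal/mol above the complex of the two partners, in electronic energy at ωB97M-V/def2-TZVP//B3LYP-D3(BJ)/def2-SVP in the gas phase.

And how far have the bond changes come at that structure? Judged by how far the bond changes have come at the transition state, 31% on average (under 40% early, over 60% late), the transition state is early; the per cent of the stretch says where it lies on the way, which is another measure.

Do C8-C1 and N4-C5 change together, or one after the other? Along the path N4-C5 lags behind C8-C1. Along the path the bonds change in one stage.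

Where along the stretch does each of the two new bonds reach half of its change? C8-C1 reaches half of its change at 37% of the stretch of the path in which the bonds change, and N4-C5 reaches half of its change at 65% of that stretch.

Stay with C8-C1 and N4-C5 once more: the point at 98% of the stretch of the path in which the bonds change has an electronic energy at B3LYP-D3(BJ)/def2-SVP in the gas phase of 23.1 kcal/mol below the complex of the two partners, with 1.55 Å for C8-C1 (bond order 0.97), 1.60 Å for N4-C5 (0.86).

From the point at 98% of that stretch the energy has 12.2 kcal/mol yet to fall to the minimum at the product end of the path. The step has a -35.3 kcal/mol reaction energy between the minima at the two ends of the path, in electronic energy at B3LYP-D3(BJ)/def2-SVP in the gas phase.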